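`[CH:8]#[N+:6][CH2-:2].COC(OC)[CH:5]=[C:7](C)C>>COC(OC)[C@@H:5]1[CH2:2][N:6]=[CH:8][C:7]1(C)C`

`[CH:8]#[N+:6][CH2-:2].CC(C)C[CH:5]=[C:7](C)C>>CC(C)C[C@@H:5]1[CH2:2][N:6]=[CH:8][C:7]1(C)C`

As drawn, from left to right, either reaction is a 1,3-dipolar cycloaddition of a nitrile ylide to an alkene.

One group is all that separates the two drawings. On C5 of the alkene, the dimethoxymethyl member carries a carbon bearing two methoxy groups and one hydrogen, and the isobutyl member carries a methylene carbon joined to a carbon with two methyl groups. C5 itself bears one hydrogen and gains a bond in the reaction, which places the changed group directly on a reacting atom. The other alkene carbon, C7, carries two methyl groups in both members. The nitrile ylide is the same molecule in both reactions: a chain of three atoms, with C8 at one end bearing one hydrogen and a triple bond to nitrogen, N6 in the middle with a formal positive charge, and C2 as a methylene end with a formal negative charge. Two bonds form in both reactions: C8-C7 and C2-C5. No bond is drawn as breaking, and C7-C5 drops to a single bond. Each product is a five-membered ring of C5, C2, N6, C8 and C7, with a carbon-nitrogen double bond in place of the triple bond. In that ring, C5 keeps its hydrogen and the changed group, and C7 keeps its two methyl groups.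

A barrier means, for both members, the height above the separated molecules; no structure is optimised anew in the solvent model: the geometries are the gas-phase ones; the barriers are given in electronic energy, all of them at B3LYP-D3(BJ)/def2-SVP; which barrier is the lower is said only for gaps over 1.0 kcal/mol.

The barriers in the gas phase are 5.2 kcal/mol for the dimethoxymethyl member and 9.6 kcal/mol for the isobutyl member, a gap of 4.4 kcal/mol with the dimethoxymethyl member as the lower.

In a conductor-like polarizable continuum model of acetonitrile one finds a barrier of 7.2 kcal/mol for the dimethoxymethyl member and of 12.0 kcal/mol for the isobutyl member: the dimethoxymethyl member has the lower barrier, by 4.8 kcal/mol.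

Going from the gas phase to the conductor-like model of acetonitrile, the barrier of the dimethoxymethyl member moves by +2.0 kcal/mol, that of the isobutyl member by +2.4 kcal/mol; taken as the isobutyl member's barrier less the dimethoxymethyl member's, the gap is +4.4 kcal/mol in the gas phase and +4.8 kcal/mol in the conductor-like model of acetonitrile, a move of 0.4 kcal/mol.

For the 128 pairs counted in this class, which 130 reactions make up, by size, the median move is 2.0 kcal/mol for a barrier and 0.5 kcal/mol for a gap, and eight gaps of ten move by 1.0 kcal/mol or less; of the 94 pairs whose gap is called in the gas phase, the order in the conductor-like model of acetonitrile is the same in 87, the reverse in none and too close to call in 7; this pair is among those counted.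

Turning to a further pair of the class, what the gap is in the gas phase serves as the estimate in the conductor-like model of acetonitrile, and eight of ten stay within 1.0 kcal/mol of that; a single barrier is another matter: its median move, 2.0 kcal/mol, is at least twice the gap's, 0.5 kcal/mol; the 1.0 kcal/mol comes from the spread of the gaps' moves and says nothing of the error of the continuum model.

The gap of this pair moves by 0.4 kcal/mol, which lies within the 1.0 kcal/mol that covers eight cases of ten; and the order stands: the lower barrier is the dimethoxymethyl member's in the gas phase and in the conductor-like model of acetonitrile.

How often such an estimate holds was counted on some computed cases of the class; for further cases it may hold less often.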